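The diene `CC/[CH:9]=[CH:1]/[CH:8]=[CH2:7]` carries an ethyl group on C9, while C7 at its other end is a methylene end. C9 and C1 share a double bond, as do C8 and C7, and the single bond C1-C8 links the two pairs. The aldehyde `c1cc(C[CH:4]=[O:2])co1` has its carbon-oxygen double bond at C4-O2, and C4 also carries a hydrogen and a methylene group that leads to a furan ring. The drawn product is `CC[C@H:9]1[CH:1]=[CH:8][CH2:7][C@H:4](Cc2ccoc2)[O:2]1`. Its six-membered ring runs through O2, C9, C1, C8, C7 and C4, with the ethyl group on C9 and the furan-bearing methylene group on C4, so both substituents stand on ring carbons next to O2. Reading the two sides against each other, C7-C4 forms and C9-O2 forms. C8-C1 rises to a double bond, C7-C8 drops to a single bond, C1-C9 drops to a single bond and C4-O2 drops to a single bond.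

As drawn, from left to right, this step is a hetero-Diels-Alder reaction of a diene with a heterodienophile.

At the saddle point the reacting atoms form a ring of six atoms, and its shape is exo. The saddle point and the minima on both sides were optimised at B3LYP-D3(BJ)/def2-SVP, and every other level here is a single point on those geometries. How high is the barrier to this saddle point, and how far does the number differ from level to level? What does the reaction energy come to at each of these levels?

The level is B3LYP-D3(BJ)/def2-SVP in the gas phase, the energies are given in electronic energy and a barrier is counted from the separated molecules, unless something else is named. For the addition of the aldehyde to the diene, the calculation finds a 16.6 kcal/mol barrier in electronic energy above the separated molecules at B3LYP-D3(BJ)/def2-SVP in the gas phase. The first single point gives a 25.6 kcal/mol barrier in electronic energy above the separated molecules at B3LYP/6-31G(d)//B3LYP-D3(BJ)/def2-SVP in the gas phase. The second brings a 20.4 kcal/mol barrier in electronic energy above the separated molecules at B3LYP-D3(BJ)/def2-TZVP//B3LYP-D3(BJ)/def2-SVP in the gas phase. The third yields a 20.9 kcal/mol barrier in electronic energy above the separated molecules at M06-2X/6-311+G(d,p)//B3LYP-D3(BJ)/def2-SVP in the gas phase.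

Now the energy of the whole step. The optimised minima give a reaction energy that comes to -27.8 kcal/mol in electronic energy between the separate, relaxed molecules of the two sides at B3LYP-D3(BJ)/def2-SVP in the gas phase. The first single point gives a reaction energy that comes to -19.9 kcal/mol in electronic energy between the separate, relaxed molecules of the two sides at B3LYP/6-31G(d)//B3LYP-D3(BJ)/def2-SVP in the gas phase. The second brings a reaction energy that comes to -21.2 kcal/mol in electronic energy between the separate, relaxed molecules of the two sides at B3LYP-D3(BJ)/def2-TZVP//B3LYP-D3(BJ)/def2-SVP in the gas phase. The third yields a reaction energy that comes to -30.3 kcal/mol in electronic energy between the separate, relaxed molecules of the two sides at M06-2X/6-311+G(d,p)//B3LYP-D3(BJ)/def2-SVP in the gas phase.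

How far does each single-point barrier stand from the barrier of the optimisation level? For the first single point, with B3LYP-D3(BJ)/def2-SVP as the reference, B3LYP/6-31G(d)//B3LYP-D3(BJ)/def2-SVP gives a barrier, counted from the separated molecules, that is 9.0 kcal/mol higher, in electronic energy in the gas phase. For the second, with B3LYP-D3(BJ)/def2-SVP as the reference, B3LYP-D3(BJ)/def2-TZVP//B3LYP-D3(BJ)/def2-SVP gives a barrier, counted from the separated molecules, that is 3.8 kcal/mol higher, in electronic energy in the gas phase. For the third, with B3LYP-D3(BJ)/def2-SVP as the reference, M06-2X/6-311+G(d,p)//B3LYP-D3(BJ)/def2-SVP gives a barrier, counted from the separated molecules, that is 4.3 kcal/mol higher, in electronic energy in the gas phase.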